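The reactant side is an open chain in which two neighbouring carbon atoms carry the oxygen groups: one holds a methoxy group, an amino group and a methyl group, the other a hydroxyl group, a methyl group and a hydrogen atom.

`C[O:9][C@:5](C)(N)[C@H:7](C)[OH:8]>>C[O:9][C@H:7](C)[C@:5](C)(N)[OH:8]`

The methoxy and hydroxyl groups change places across the carbon-carbon bond. C5-O8 forms and C7-O9 forms; C5-O9 breaks and C7-O8 breaks. The reacting atoms make a ring of four atoms at the transition state.

The IAO charges on the labelled atoms, at B3LYP-D3(BJ)/def2-SVP, in e, each at the reactant end of the path, at the transition state and at the product end: C5 0.30, 0.33, 0.32; O9 -0.42, -0.59, -0.40; C7 0.10, 0.12, 0.10; O8 -0.53, -0.72, -0.57.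

O9 is the oxygen atom of the methoxy group, with its methyl group still attached throughout, and O8 is the oxygen atom of the hydroxyl group, which keeps its hydrogen atom. For these two atoms the calculation finds that at the transition state O9 is more negative than at the reactant end of the path, by 0.17 e, and than at the product end, by 0.19 e; at the transition state O8 is more negative than at the reactant end of the path, by 0.19 e, and than at the product end, by 0.15 e.

Taken together, the labelled atoms bear more charge, whatever its sign, at the transition state than at either end of the path.

Bond by bond, the Wiberg order (IAO basis, at B3LYP-D3(BJ)/def2-SVP) at the reactant end of the path, the transition state, the product end: C5-O8 0.03, 0.22, 0.91; C7-O9 0.03, 0.37, 0.96; C5-O9 0.89, 0.15, 0.03; C7-O8 0.97, 0.42, 0.03.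

C5 is the carbon atom that bears the amino group, and both of its changing bonds run to oxygen: one to the methoxy group that departs, one to the hydroxyl group that arrives. In the computed orders, among the bonds that form or break the one furthest along at the transition state is C5-O9, which breaks, at 86% of its change in bond order; the one least far along is C5-O8, which forms, at 22%.

The Wiberg orders of an atom's own changing bonds, summed at the reactant end of the path, then at the transition state, then at the product end: O9 (C7-O9 and C5-O9): 0.92, 0.52, 0.99, with its lowest value at the transition state; O8 (C5-O8 and C7-O8): 1.00, 0.64, 0.94, with its lowest value at the transition state.

Lowest at the transition state, by 0.10 or more against both ends, in 95, neither lowest nor highest by that much in 5, highest in 0: that is how the sum of the orders of an atom's changing bonds stands in every 100 labelled atoms, in the steps computed for this set as this one was, that have two or more such bonds and are more negative at the transition state than at either end of the path; O9 is among the 95 with the lowest sum at the transition state; O8 is among the 95 with the lowest sum at the transition state.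

For the exchange of the two oxygen groups between C5 and C7, the computed path shows a 72.4 kcal/mol barrier in electronic energy above the minimum at the reactant end of the path at ωB97M-V/def2-TZVP//B3LYP-D3(BJ)/def2-SVP in the gas phase.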